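The groups beside the reacting atoms can be read directly from the drawing: `COC(=O)C[N+:4](=[CH2:2])[O-:9].C/[CH:3]=[CH:1]\OC(F)(F)F>>COC(=O)C[N:4]1[CH2:2][C@@H:3](C)[C@@H:1](OC(F)(F)F)[O:9]1`. In the first molecule, N4 carries a formal positive charge and bears the negatively charged oxygen O9, the bare methylene end C2 and a methylene that leads to the methyl ester group. In the alkene, C1 bears the trifluoromethoxy group and C3 bears the methyl group, and the two groups stand cis. The step drawn here, read from left to right, is a 1,3-dipolar cycloaddition of a nitrone to an alkene. Two bonds form, C2-C3 and O9-C1, and they close a five-membered ring of N4, C2, C3, C1 and O9. C2-N4 and C3-C1 each drop to a single bond.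

The forecaster reasoned that the trifluoromethyl group would pull on the lone pairs of the oxygen on C1. It reasoned that the alkene would then be only mildly activated and its energy gap to the nitrone larger than for a simple enol ether. The forecaster thought that the ester-bearing methylene on N4 would lower the nitrone's occupied orbital slightly and help the attack of C3 at C2. From these structures one would expect the cis-disubstituted alkene to push the barrier somewhat up. The forecaster reasoned that two pi bonds would become two sigma bonds in a new five-membered ring. The reaction as a whole should be strongly favourable on that count. Loss of the nitrone's conjugation should temper that gain.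

Unless something else is named, barriers are counted from the separated molecules and given in electronic energy, in the gas phase, at ωB97M-V/def2-TZVP//B3LYP-D3(BJ)/def2-SVP. This step's numbers are for its endo transition state. For this saddle point the calculation gives a barrier of 13.2 kcal/mol in electronic energy above the separated molecules at ωB97M-V/def2-TZVP//B3LYP-D3(BJ)/def2-SVP in the gas phase. On the barrier, the blind forecast of 17.0 kcal/mol for the barrier in electronic energy above the separated molecules at ωB97M-V/def2-TZVP//B3LYP-D3(BJ)/def2-SVP in the gas phase proved 3.8 kcal/mol too high.

A second starting point is the complex that the two molecules form, and for the same saddle point the computed result is a barrier of 20.9 kcal/mol in electronic energy above the complex of the two partners at ωB97M-V/def2-TZVP//B3LYP-D3(BJ)/def2-SVP in the gas phase. Counted from the complex of the two partners the barrier in electronic energy at B3LYP-D3(BJ)/def2-SVP in the gas phase is 11.2 kcal/mol higher than counted from the separated molecules. One caution: in a basis of this size each partner borrows the other's basis functions once the two are close, which lowers the complex and the transition state by a few kcal/mol against the separated molecules (basis-set superposition).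

The next variable is the level of theory. Keeping the structures of the saddle point and of the minima on both sides as B3LYP-D3(BJ)/def2-SVP gave them, the barrier in electronic energy above the separated molecules in the gas phase is 6.3 kcal/mol at B3LYP-D3(BJ)/def2-SVP, 14.0 kcal/mol at B3LYP/6-31G(d), 11.2 kcal/mol at M06-2X/6-311+G(d,p), 8.8 kcal/mol at ωB97X-D/def2-SVP and 13.2 kcal/mol at ωB97M-V/def2-TZVP. Going from B3LYP-D3(BJ)/def2-SVP to B3LYP/6-31G(d)//B3LYP-D3(BJ)/def2-SVP, in electronic energy in the gas phase, raises the barrier, counted from the separated molecules, by 7.7 kcal/mol. Likewise, going from B3LYP-D3(BJ)/def2-SVP to M06-2X/6-311+G(d,p)//B3LYP-D3(BJ)/def2-SVP, in electronic energy in the gas phase, raises the barrier, counted from the separated molecules, by 4.9 kcal/mol, and going from B3LYP-D3(BJ)/def2-SVP to ωB97X-D/def2-SVP//B3LYP-D3(BJ)/def2-SVP, in electronic energy in the gas phase, raises the barrier, counted from the separated molecules, by 2.5 kcal/mol.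

What remains is where the step leads. The path ends in a reaction energy of -35.9 kcal/mol in electronic energy between the minima at the two ends of the path at ωB97M-V/def2-TZVP//B3LYP-D3(BJ)/def2-SVP in the gas phase. A second figure is a reaction energy of -29.2 kcal/mol in electronic energy between the minima at the two ends of the path at B3LYP-D3(BJ)/def2-SVP in the gas phase. A third is a reaction energy of -43.5 kcal/mol in electronic energy between the separate, relaxed molecules of the two sides at ωB97M-V/def2-TZVP//B3LYP-D3(BJ)/def2-SVP in the gas phase. The blind forecast of -25.0 kcal/mol for the reaction energy in electronic energy between the separate, relaxed molecules of the two sides at ωB97M-V/def2-TZVP//B3LYP-D3(BJ)/def2-SVP in the gas phase proved 18.5 kcal/mol too high.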